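Which bonds have to be made and broken in `C[C:6](C)=[S+:1][O-:8].C[C:9]#[C:7]c1ccccc1Cl>>C[C:6]1(C)[S:1][O:8][C:9](C)=[C:7]1c1ccccc1Cl`, and how high is the barrier of this step?

The step drawn here, read from left to right, is a 1,3-dipolar cycloaddition of a sulfine (a thiocarbonyl oxide) to an alkyne.

Two bonds have to be made: C6-C7 and O8-C9. No bond breaks outright as drawn. C6-S1 drops to a single bond, and C7-C9 drops to a double bond. The S1-O8 link is drawn single on both sides of the arrow.

Now look at each molecule in turn. In the sulfine, C6 carries two methyl groups and is double-bonded to S1. S1 bears the formal positive charge and is bonded to O8, which bears the formal negative charge. The atoms C6, S1 and O8 therefore make a chain, with S1 in the middle and C6 and O8 at its ends.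

In the alkyne, C7 and C9 share the triple bond. C9 carries a methyl group. C7 carries a benzene ring, and the ring carbon next to the point of attachment holds a chlorine atom. Neither alkyne carbon bears a hydrogen.

The new bonds pair the ends in one particular way: C6, with its two methyl groups, joins the chlorophenyl-bearing C7, and O8 joins the methyl-bearing C9.

In the product a ring closes through C6, S1, O8, C9 and C7. S1 and O8 carry no formal charge, and the double bond between C7 and C9 lies in the ring.

Barriers from the separated molecules, in electronic energy, in the gas phase, on geometries optimised at B3LYP-D3(BJ)/def2-SVP.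

The barrier of this step: 10.9 kcal/mol at B3LYP-D3(BJ)/def2-SVP; 20.0 kcal/mol at B3LYP-D3(BJ)/def2-TZVP; the move, +9.1 kcal/mol.

For that change the class's median is +8.2 kcal/mol over 511 steps computed alike; eight of ten lie between +6.9 kcal/mol and +9.8 kcal/mol; this step lies inside that span.

For a next step of this class computed alike: add the class's median to the barrier at B3LYP-D3(BJ)/def2-SVP and allow for 1.6 kcal/mol: so near the sum came to the barrier at B3LYP-D3(BJ)/def2-TZVP in eight of ten or more of these steps.

For this step the sum is 19.1 kcal/mol and the barrier at B3LYP-D3(BJ)/def2-TZVP 20.0 kcal/mol: 0.9 kcal/mol apart, within the allowance.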